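The azide `COC(=O)C[N:8]=[N+:9]=[N-:4]` carries on N8 a methylene group, and that methylene group is joined to the carbonyl carbon of a methyl ester; N9 stands in the middle of the nitrogen chain and N4 at its open end, with no substituent. The alkyne `c1coc(C[C:5]#[CH:6])n1` has a hydrogen on C6, and on C5 a methylene group that links the triple bond to a five-membered ring made of one oxygen, one nitrogen and three carbons. Drawn in full, the step is `COC(=O)C[N:8]=[N+:9]=[N-:4].c1coc(C[C:5]#[CH:6])n1>>COC(=O)C[n:8]1[n:9][n:4][c:5](Cc2ncco2)[cH:6]1`. As drawn, from left to right, this step is a 1,3-dipolar cycloaddition of an azide to an alkyne.

Two bonds form, N8-C6 and N4-C5. They close a new five-membered ring, with N8 still bearing the methylene group of the ester side, C5 bearing the methylene group of the other ring, and C6 bearing its hydrogen. The drawing tells which atoms join; it gives no height for the barrier.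

The saddle point and the minima on both sides were optimised at B3LYP-D3(BJ)/def2-SVP in the gas phase, and each other level taken up here is a single point on those structures. How high is the barrier at the level of the geometry? How far does that number differ at the other two levels, and what becomes of the reaction energy at each?

Unless something else is named, barriers are counted from the separated molecules and given in electronic energy, in the gas phase, at B3LYP-D3(BJ)/def2-SVP. On the way to the new ring the two molecules face a 13.5 kcal/mol barrier in electronic energy above the separated molecules at B3LYP-D3(BJ)/def2-SVP in the gas phase. For the step as a whole the calculation finds a reaction energy that comes to -77.7 kcal/mol in electronic energy between the separate, relaxed molecules of the two sides at B3LYP-D3(BJ)/def2-SVP in the gas phase.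

The next level in line is B3LYP/def2-SVP, on the same structures. Here the two molecules face an 18.8 kcal/mol barrier in electronic energy above the separated molecules at B3LYP/def2-SVP//B3LYP-D3(BJ)/def2-SVP in the gas phase. The step as a whole comes out with a reaction energy that comes to -72.0 kcal/mol in electronic energy between the separate, relaxed molecules of the two sides at B3LYP/def2-SVP//B3LYP-D3(BJ)/def2-SVP in the gas phase. Going from B3LYP-D3(BJ)/def2-SVP to B3LYP/def2-SVP//B3LYP-D3(BJ)/def2-SVP, in electronic energy in the gas phase, raises the barrier, counted from the separated molecules, by 5.3 kcal/mol.

Another single point on the optimised structures remains. The saddle point now stands at a 19.1 kcal/mol barrier in electronic energy above the separated molecules at ωB97M-V/def2-TZVP//B3LYP-D3(BJ)/def2-SVP in the gas phase. For the step as a whole the calculation has a reaction energy that comes to -76.8 kcal/mol in electronic energy between the separate, relaxed molecules of the two sides at ωB97M-V/def2-TZVP//B3LYP-D3(BJ)/def2-SVP in the gas phase. Going from B3LYP-D3(BJ)/def2-SVP to ωB97M-V/def2-TZVP//B3LYP-D3(BJ)/def2-SVP, in electronic energy in the gas phase, raises the barrier, counted from the separated molecules, by 5.6 kcal/mol.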